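Reading `C/[N:4]=[C:9](\C1CCC1)[C:1](C)=[N+:8]=[N-:6]>>C[n:4]1[c:9](C2CCC2)[c:1](C)[n:8][n:6]1` for the bonds to make and break, N4-N6 is the one to make, and none has to be broken outright. As drawn, from left to right, this step is a ring closure of an alpha-diazoimine to a 1,2,3-triazole.

The reactant `C/[N:4]=[C:9](\C1CCC1)[C:1](C)=[N+:8]=[N-:6]` holds an open chain of five atoms, running N4, C9, C1, N8, N6. N4 is the imine nitrogen: it carries a methyl group and is drawn double-bonded to C9. C9 carries a cyclobutyl group, a four-membered carbon ring that lies outside the bond changes as drawn, and a single bond links C9 to C1. C1 is the diazo carbon: it carries another methyl group and is drawn double-bonded to N8. N8 bears the formal positive charge and is drawn double-bonded to N6, the terminal nitrogen, which bears the formal negative charge. The two formal charges cancel, so the molecule is neutral overall. N4 and N6 are the two ends of the chain, and these are the atoms that have to meet.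

The product `C[n:4]1[c:9](C2CCC2)[c:1](C)[n:8][n:6]1` has a new five-membered ring, closed by N4-N6, and its formal charges are gone. N4 now bears its methyl group, C9 and N6, while N6 bears N4 and N8. With the ring written in alternating single and double bonds, N4-C9 and C1-N8 drop to single bonds and C9-C1 rises to a double bond.

Electronic energies in the gas phase, barriers from the reactant at its lowest located minimum; both levels on geometries from B3LYP-D3(BJ)/def2-SVP. From B3LYP-D3(BJ)/def2-SVP to ωB97M-V/def2-TZVP this step's barrier goes from 8.5 kcal/mol to 9.3 kcal/mol: by +0.8 kcal/mol. That move has a median of +1.9 kcal/mol in its class (65 steps computed alike) and runs from +0.4 kcal/mol to +2.6 kcal/mol in eight of ten: this step lies inside that span. Add the class's median to a barrier at B3LYP-D3(BJ)/def2-SVP: in eight of ten or more of these steps the sum lay within 1.5 kcal/mol of the barrier at ωB97M-V/def2-TZVP; on a next step of the class allow for as much. For this step the sum is 10.4 kcal/mol and the barrier at ωB97M-V/def2-TZVP 9.3 kcal/mol: 1.1 kcal/mol apart, within the allowance; taken as it is, the barrier at B3LYP-D3(BJ)/def2-SVP misses that at ωB97M-V/def2-TZVP by 0.8 kcal/mol; this step is itself among the 65 steps counted.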